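`CS[C:8]1=[C:11](C)[C@:3]2(C)[N:5]=[N:7][C@H:9]1[N:10]=[N:1]2`

A: Start at the two bridgeheads. C3 carries a methyl group and C9 carries one hydrogen. Next to C3 stands C11, with a methyl group of its own, and next to C9 stands C8, with the methylthio group.

B: What links the bridgeheads?

A: Three bridges of two atoms each: C11 and C8 joined by a double bond, N5 and N7 joined by a double bond, N1 and N10 joined by a double bond. The step is `CS[C:8]1=[C:11](C)[C@:3]2(C)[N:5]=[N:7][C@H:9]1[N:10]=[N:1]2>>CS[c:8]1[cH:9][n:7][n:5][c:3](C)[c:11]1C.[N:10]#[N:1]`.

B: Which connections change?

A: C3-N1 breaks and N10-C9 breaks, in the same step. As drawn, the step makes no new link between atoms. The pair N1 and N10 leaves as dinitrogen, and N1-N10, drawn double on the left, is drawn triple on the right. The atoms that remain form a six-membered ring of C3, N5, N7, C9, C8 and C11. Both methyl groups, the hydrogen and the methylthio group stay on their carbons.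

A: The step drawn here, read from left to right, is a retro-Diels-Alder loss of dinitrogen from the bicyclic adduct of an azine and an alkyne.

B: Where do the structures of the path come from?

A: The saddle point and the minima on both sides were optimised at B3LYP-D3(BJ)/def2-SVP. Every other level here is a single point on those geometries.

B: Then two things are open. How high is the barrier, and how far does the number differ from level to level?

A: The setting, unless another is named: electronic energy, B3LYP-D3(BJ)/def2-SVP, the gas phase; a barrier is measured from the reactant at its lowest located minimum. For this loss of dinitrogen, the calculation finds a barrier of 1.5 kcal/mol above the reactant at its lowest located minimum, in electronic energy at B3LYP-D3(BJ)/def2-SVP in the gas phase.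

B: And the single point with the same functional name and basis set, minus the D3 label?

A: That single point brings a barrier of 1.6 kcal/mol above the reactant at its lowest located minimum, in electronic energy at B3LYP/def2-SVP//B3LYP-D3(BJ)/def2-SVP in the gas phase.

B: Another functional on the same basis set?

A: Here the saddle point stands at a barrier of 3.0 kcal/mol above the reactant at its lowest located minimum, in electronic energy at PBE0-D3(BJ)/def2-SVP//B3LYP-D3(BJ)/def2-SVP in the gas phase.

B: And another functional with another basis set?

A: That single point yields a barrier of 2.8 kcal/mol above the reactant at its lowest located minimum, in electronic energy at ωB97X-D/def2-TZVP//B3LYP-D3(BJ)/def2-SVP in the gas phase.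

B: Now the two ends of the step: the bicyclic reactant against the new ring and dinitrogen. What does each level say?

A: The geometry's own level has a -59.4 kcal/mol reaction energy between the separate, relaxed molecules of the two sides, in electronic energy at B3LYP-D3(BJ)/def2-SVP in the gas phase. The single points, in the same order, start with a -64.6 kcal/mol reaction energy between the separate, relaxed molecules of the two sides, in electronic energy at B3LYP/def2-SVP//B3LYP-D3(BJ)/def2-SVP in the gas phase. Then comes a -52.1 kcal/mol reaction energy between the separate, relaxed molecules of the two sides, in electronic energy at PBE0-D3(BJ)/def2-SVP//B3LYP-D3(BJ)/def2-SVP in the gas phase. The third single point brings a -62.6 kcal/mol reaction energy between the separate, relaxed molecules of the two sides, in electronic energy at ωB97X-D/def2-TZVP//B3LYP-D3(BJ)/def2-SVP in the gas phase.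

B: Back to the barrier. Level by level, how large is each shift against the geometry's own level?

A: From B3LYP-D3(BJ)/def2-SVP to B3LYP/def2-SVP//B3LYP-D3(BJ)/def2-SVP the barrier, counted from the reactant at its lowest located minimum, moves by 0.1 kcal/mol, which counts as about the same; both barriers are in electronic energy in the gas phase.

B: The other functional on this basis set?

A: From B3LYP-D3(BJ)/def2-SVP to PBE0-D3(BJ)/def2-SVP//B3LYP-D3(BJ)/def2-SVP the barrier, counted from the reactant at its lowest located minimum, rises by 1.5 kcal/mol; both barriers are in electronic energy in the gas phase.

B: And the remaining single point?

A: From B3LYP-D3(BJ)/def2-SVP to ωB97X-D/def2-TZVP//B3LYP-D3(BJ)/def2-SVP the barrier, counted from the reactant at its lowest located minimum, rises by 1.3 kcal/mol; both barriers are in electronic energy in the gas phase.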